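In `C[S:2]C` the sulfur S2 carries two methyl groups and nothing else. In `C[C:3](=[O:6])[O:7][OH:8]` the carbon C3 bears a methyl group, the doubly bonded oxygen O6 and the oxygen O7; O7 is joined to the terminal oxygen O8, and O8 holds the hydrogen H8. The products are `C[S:2](C)=[O:8]` and `C[C:3]([OH:6])=[O:7]`. Reading one side against the other shows what the step has to do. S2-O8 forms, which puts the terminal oxygen on sulfur. O8-O7 breaks, which frees that oxygen from the rest of the peracid. O8-H8 breaks and H8-O6 forms, which takes the hydrogen across to the oxygen that was drawn doubly bonded. Within the carboxyl group the two oxygens exchange their roles: O7-C3 rises to a double bond and C3-O6 drops to a single bond. Two bonds form and two bonds break in the same step.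

The saddle point and the minima on both sides of it were optimised at B3LYP-D3(BJ)/def2-SVP; each other level enters as a single point on these structures. How high is the barrier at the level of the geometries? What does each other level give for it, and by how much does each differ from the first?

For the energies a convention is needed: what follows is electronic energy at B3LYP-D3(BJ)/def2-SVP in the gas phase wherever nothing else is named, with each barrier counted from the separated molecules. The calculation gives a barrier in electronic energy above the separated molecules at B3LYP-D3(BJ)/def2-SVP in the gas phase that comes to 4.8 kcal/mol. With the next level on these structures comes a barrier in electronic energy above the separated molecules at PBE0-D3(BJ)/def2-SVP//B3LYP-D3(BJ)/def2-SVP in the gas phase that comes to 8.3 kcal/mol. The third level yields a barrier in electronic energy above the separated molecules at ωB97X-D/def2-SVP//B3LYP-D3(BJ)/def2-SVP in the gas phase that comes to 15.3 kcal/mol. The fourth level has a barrier in electronic energy above the separated molecules at ωB97X-D/def2-TZVP//B3LYP-D3(BJ)/def2-SVP in the gas phase that comes to 14.7 kcal/mol.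

The reaction energies are taken in the same order of levels. The oxygen transfer comes out with a -29.7 kcal/mol reaction energy in electronic energy between the separate, relaxed molecules of the two sides at B3LYP-D3(BJ)/def2-SVP in the gas phase. Next stands a -30.5 kcal/mol reaction energy in electronic energy between the separate, relaxed molecules of the two sides at PBE0-D3(BJ)/def2-SVP//B3LYP-D3(BJ)/def2-SVP in the gas phase. Then the computed values are a -29.8 kcal/mol reaction energy in electronic energy between the separate, relaxed molecules of the two sides at ωB97X-D/def2-SVP//B3LYP-D3(BJ)/def2-SVP in the gas phase and a -45.2 kcal/mol reaction energy in electronic energy between the separate, relaxed molecules of the two sides at ωB97X-D/def2-TZVP//B3LYP-D3(BJ)/def2-SVP in the gas phase.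

Now the shifts of the barrier. Set against B3LYP-D3(BJ)/def2-SVP, PBE0-D3(BJ)/def2-SVP//B3LYP-D3(BJ)/def2-SVP raises the barrier, counted from the separated molecules, by 3.5 kcal/mol, both in electronic energy in the gas phase. Set against B3LYP-D3(BJ)/def2-SVP, ωB97X-D/def2-SVP//B3LYP-D3(BJ)/def2-SVP raises the barrier, counted from the separated molecules, by 10.5 kcal/mol, both in electronic energy in the gas phase. Set against B3LYP-D3(BJ)/def2-SVP, ωB97X-D/def2-TZVP//B3LYP-D3(BJ)/def2-SVP raises the barrier, counted from the separated molecules, by 9.8 kcal/mol, both in electronic energy in the gas phase.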